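How high is the barrier of the step `CCC(=O)[N-:1][N+:2](C)=[CH2:4].CO[C:6]#[CH:5]>>CCC(=O)[N:1]1[N:2](C)[CH2:4][C:6](OC)=[CH:5]1` at each level applied to its optimised structures, and how far does each of those levels stand from the level of the optimisation?

Two bonds have to be made, C4-C6 and N1-C5, and the drawing has none that breaks outright. C4-N2 drops to a single bond. C6-C5, drawn triple on the left, stands double on the right. In the first molecule, N1 carries the formal negative charge and the acyl group, N2 carries the formal positive charge and the methyl group, and C4 is the methylene end joined to N2. In the second molecule, C6 bears the methoxy group and C5 bears the hydrogen. The methylene end therefore joins the carbon with the methoxy group, N1 joins the terminal carbon, and a ring of five atoms closes in the product: N1, N2, C4, C6 and C5.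

The step drawn here, read from left to right, is a 1,3-dipolar cycloaddition of an azomethine imine to an alkyne.

The saddle point and the minima on both sides were optimised at B3LYP-D3(BJ)/def2-SVP, and every other level is a single point on those structures. Several questions are open. What barrier does the level of the optimisation give? What do the two other functionals give, each with its two basis sets? What reaction energy belongs to each level? And how far, and in which direction, does each barrier stand from the first one?

Energies are given in electronic energy at B3LYP-D3(BJ)/def2-SVP in the gas phase and a barrier is counted from the separated molecules, unless something else is named. For the two molecules meeting at this saddle point, the calculation finds a barrier of 8.8 kcal/mol at B3LYP-D3(BJ)/def2-SVP in the gas phase, in electronic energy, above the separated molecules. The first family of single points opens with a barrier of 12.6 kcal/mol at M06-2X/6-311+G(d,p)//B3LYP-D3(BJ)/def2-SVP in the gas phase, in electronic energy, above the separated molecules. The other basis set of that family brings a barrier of 14.4 kcal/mol at M06-2X/def2-TZVP//B3LYP-D3(BJ)/def2-SVP in the gas phase, in electronic energy, above the separated molecules. The second family is taken the same way, and it opens with a barrier of 11.8 kcal/mol at ωB97X-D/def2-SVP//B3LYP-D3(BJ)/def2-SVP in the gas phase, in electronic energy, above the separated molecules. Its other basis set brings a barrier of 14.6 kcal/mol at ωB97X-D/def2-TZVP//B3LYP-D3(BJ)/def2-SVP in the gas phase, in electronic energy, above the separated molecules.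

Now the reaction energies, in the same order of levels. The level of the optimisation assigns the closure of the ring a -71.8 kcal/mol reaction energy at B3LYP-D3(BJ)/def2-SVP in the gas phase, in electronic energy, between the separate, relaxed molecules of the two sides. The first single point assigns it a -69.2 kcal/mol reaction energy at M06-2X/6-311+G(d,p)//B3LYP-D3(BJ)/def2-SVP in the gas phase, in electronic energy, between the separate, relaxed molecules of the two sides. The second has a -67.9 kcal/mol reaction energy at M06-2X/def2-TZVP//B3LYP-D3(BJ)/def2-SVP in the gas phase, in electronic energy, between the separate, relaxed molecules of the two sides. The third has a -78.6 kcal/mol reaction energy at ωB97X-D/def2-SVP//B3LYP-D3(BJ)/def2-SVP in the gas phase, in electronic energy, between the separate, relaxed molecules of the two sides. The fourth has a -71.1 kcal/mol reaction energy at ωB97X-D/def2-TZVP//B3LYP-D3(BJ)/def2-SVP in the gas phase, in electronic energy, between the separate, relaxed molecules of the two sides.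

That leaves the gap between each single point and the level of the optimisation, again in the same order. For the first family and its opening basis set, set against B3LYP-D3(BJ)/def2-SVP, M06-2X/6-311+G(d,p)//B3LYP-D3(BJ)/def2-SVP raises the barrier, counted from the separated molecules, by 3.8 kcal/mol; both barriers are in electronic energy in the gas phase. Turning to the other basis set of that family, set against B3LYP-D3(BJ)/def2-SVP, M06-2X/def2-TZVP//B3LYP-D3(BJ)/def2-SVP raises the barrier, counted from the separated molecules, by 5.6 kcal/mol; both barriers are in electronic energy in the gas phase. In the second family, with its opening basis set, set against B3LYP-D3(BJ)/def2-SVP, ωB97X-D/def2-SVP//B3LYP-D3(BJ)/def2-SVP raises the barrier, counted from the separated molecules, by 3.0 kcal/mol; both barriers are in electronic energy in the gas phase. For the fourth single point, set against B3LYP-D3(BJ)/def2-SVP, ωB97X-D/def2-TZVP//B3LYP-D3(BJ)/def2-SVP raises the barrier, counted from the separated molecules, by 5.8 kcal/mol; both barriers are in electronic energy in the gas phase.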